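The starting material is an allyl vinyl ether: a secondary carbon carrying a tert-butyl group and a vinyl group is joined through oxygen to an isopropenyl unit. The product is an open-chain methyl ketone with a trans alkene next to the tert-butyl group.

`CC(C)(C)[C@@H:3]([CH:4]=[CH2:5])[O:2][C:9](C)=[CH2:1]>>CC(C)(C)/[CH:3]=[CH:4]/[CH2:5][CH2:1][C:9](C)=[O:2]`

One bond forms, C1-C5, and one bond breaks, O2-C3. The reacting atoms make a ring of six at the transition state, and the calculation finds it in a boat shape.

Reactant end of the path, transition state, product end: in that order, the labelled atoms' IAO charges, at B3LYP-D3(BJ)/def2-SVP, in e: C1 -0.41, -0.35, -0.29; C9 0.22, 0.29, 0.39; O2 -0.35, -0.46, -0.40; C3 0.09, 0.03, -0.13; C4 -0.13, -0.18, -0.15; C5 -0.29, -0.22, -0.22.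

O2 is the ether oxygen of the drawing, bridging the allylic carbon and the isopropenyl carbon, and it ends as the ketone oxygen; on the way to the transition state O2 has become more negative by 0.11 e: the largest such shift among the labelled atoms.

Of the whole shift in charge on the labelled atoms about half lies before the transition state.

Again reactant end, transition state, product end of the path: the Wiberg orders (IAO basis, at B3LYP-D3(BJ)/def2-SVP) of the bonds that change: C1-C5 0.00, 0.27, 0.98; O2-C3 0.92, 0.38, 0.00; C9-O2 1.06, 1.36, 1.88; C3-C4 1.01, 1.35, 1.92; C1-C9 1.82, 1.50, 0.98; C4-C5 1.97, 1.57, 1.03.

O2-C3 is the bond from the ether oxygen to the carbon that bears the tert-butyl group, and C1-C5 joins the two terminal methylene carbons, one from the isopropenyl unit and one from the vinyl group. In the computed bond orders, at the transition state O2-C3, which breaks, has gone through 59% of its change in bond order, the most among the bonds that form or break, and C1-C5, which forms, through 28%, the least.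

Over the bonds that form or break (C1-C5 and O2-C3), and not over those that only change their order, the synchronicity at the transition state comes to 0.64; at 1 all of them would have gone through the same share of their change in bond order.

Reactant end of the path, transition state, product end: in that order, the sum of the Wiberg orders of the changing bonds that end at one atom: O2 (O2-C3 and C9-O2): 1.98, 1.74, 1.88, the transition state's the lowest of the three.

For the climb from this allyl vinyl ether to the six-membered boat, the calculation gives a 33.9 kcal/mol barrier in electronic energy above the reactant at its lowest located minimum at ωB97M-V/def2-TZVP//B3LYP-D3(BJ)/def2-SVP in the gas phase.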